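`Br[C:6](=[CH2:8])[CH:2]=[O:3].C1[CH:9]=[CH:1]1`

Which bonds have to be made here, and which have to change? C8-C9 and O3-C1 are the two new ones, and you can find their atoms in the reaction as drawn: `Br[C:6](=[CH2:8])[CH:2]=[O:3].C1[CH:9]=[CH:1]1>>Br[C:6]1=[CH:2][O:3][C@@H:1]2C[C@@H:9]2[CH2:8]1`.

As drawn, from left to right, this step is a hetero-Diels-Alder reaction of a heterodiene with an alkene.

What is each molecule? The heterodiene `[CH2:8]=[C:6](Br)[CH:2]=[O:3]` is an aldehyde with the chain O3, C2, C6, C8. O3 is double-bonded to C2, and C2 bears one hydrogen. C6 bears the bromine and is double-bonded to C8, a methylene end with two hydrogens. The alkene `[CH:1]1=[CH:9]C1` is cyclopropene, a three-membered ring with its double bond between C9 and C1. Each of these two atoms bears one hydrogen, and the third ring atom is an unlabelled methylene carbon.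

Which atoms meet? C8 bonds to C9, and O3 bonds to C1, so each end of the heterodiene finds one end of the alkene. C8-C9 forms, and O3-C1 forms. And what happens to the drawn double bonds? C8-C6 drops to a single bond, C2-O3 drops to a single bond, and C9-C1 drops to a single bond. C6-C2 rises to a double bond. No bond breaks outright. At the saddle point the reacting atoms form a ring of six atoms, and the shape is exo.

What is new in the product `Br[C:6]1=[CH:2][O:3][C@@H:1]2C[C@@H:9]2[CH2:8]1`? You now have a six-membered ring with one oxygen in it, fused to the three-membered ring along C9-C1. C6 bears the bromine on the new double bond to C2, C1 now bears O3, and C9 now bears C8.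

On geometries from B3LYP-D3(BJ)/def2-SVP throughout: electronic energies in the gas phase, with barriers from the separated molecules.

Between M06-2X/def2-TZVP and ωB97M-V/def2-TZVP this step's barrier moves by +0.1 kcal/mol: from 14.8 kcal/mol to 14.9 kcal/mol.

Of its class 153 steps are computed alike: for them that move has a median of +0.4 kcal/mol, and eight of ten lie between 0.0 kcal/mol and +0.8 kcal/mol: this step lies inside that span.

The class's median move, +0.4 kcal/mol, is small: what counts on a next step of this class computed alike is the allowance: the barrier at M06-2X/def2-TZVP with the median added came within 0.4 kcal/mol of the barrier at ωB97M-V/def2-TZVP in eight of ten or more of these steps.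

On this step itself 14.8 kcal/mol with the median added gives 15.2 kcal/mol, 0.3 kcal/mol from the 14.9 kcal/mol at ωB97M-V/def2-TZVP: within that allowance; taken as it is, the barrier at M06-2X/def2-TZVP misses that at ωB97M-V/def2-TZVP by 0.1 kcal/mol; this step is itself among the 153 steps counted.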